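Which groups stand on or next to the reacting atoms in `N#C[C:3]1=[C:2](C#N)[C@@H:1]2[CH2:6][CH2:11][C@H:5]1[CH:7]=[C:4]2OC(F)(F)F>>N#C[c:3]1[c:2](C#N)[cH:1][c:4](OC(F)(F)F)[cH:7][cH:5]1.[CH2:6]=[CH2:11]`? The reacting atoms are C1, C5, C6 and C11. C1 and C5 each carry one hydrogen, and C6 and C11 are two methylene carbons joined to each other. Beside C1 stand C2, with a cyano group, and C4, with a trifluoromethoxy group. Beside C5 stand C3, with another cyano group, and C7, with one hydrogen.

As drawn, from left to right, this step is a retro-Diels-Alder loss of an alkene from a bicyclooctadiene to an arene.

What is each molecule? The reactant `N#C[C:2]1=[C:3](C#N)[C@@H:5]2[CH:7]=[C:4](OC(F)(F)F)[C@H:1]1[CH2:6][CH2:11]2` has C1 and C5 as its bridgeheads, and each of its three bridges holds two carbons: C2 and C3 in the first, C4 and C7 in the second, C6 and C11 in the third. Both bridgeheads are stereocentres as drawn. One product, `N#C[c:3]1[cH:5][cH:7][c:4](OC(F)(F)F)[cH:1][c:2]1C#N`, is a benzene ring with cyano groups on the neighbouring carbons C2 and C3. Its trifluoromethoxy group stands on C4, opposite C3 in the ring and separated from C2 by C1. The other product, `C=C`, is ethene, and the arene has no stereocentre.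

Which bonds are gone, and which are new? C1-C6 and C5-C11 break, and the methylene bridge leaves as one molecule. C6-C11 rises to a double bond. No new bond joins two atoms that were apart in the reactant.

What becomes of the ring? In the reactant, C2-C3 and C7-C4 are double bonds, while C1-C2, C1-C4, C3-C5 and C5-C7 are single bonds. In the arene, all six are bonds of the benzene ring.

One set of geometries, optimised at B3LYP-D3(BJ)/def2-SVP, serves both levels; a reaction energy is the difference between the separate, relaxed molecules of the two sides; the comparison is of electronic energies in the gas phase.

This step's reaction energy is 4.7 kcal/mol at B3LYP-D3(BJ)/def2-SVP and 7.4 kcal/mol at ωB97M-V/def2-TZVP; the shift is +2.7 kcal/mol.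

For this class (149 counted steps), the same change of level shifts the reaction energy by +3.6 kcal/mol in the median, by +2.4 kcal/mol to +5.3 kcal/mol in eight of ten; among those counted, this step lies inside that span.

For a further step in this class, the estimate of the reaction energy at ωB97M-V/def2-TZVP is the value at B3LYP-D3(BJ)/def2-SVP plus 3.6 kcal/mol, usually to within 1.7 kcal/mol, as far as that span reaches from the median; that margin is on the change of level alone.

On this step: 4.7 kcal/mol plus 3.6 kcal/mol gives 8.3 kcal/mol; the value computed at ωB97M-V/def2-TZVP is 7.4 kcal/mol, a gap of 0.9 kcal/mol, inside the margin.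

How often such an estimate holds was counted on some computed cases of the class; for further cases it may hold less often.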